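What can be read off the drawing before any number is asked for? The reactant `[H]/N=[C:3](\[N:4]=[C:7](\C)[CH:2]=O)[NH2:6]` is a chain. C7 carries a methyl group and the aldehyde carbon C2, and it is doubly bonded to N4. N4 is singly bonded to C3, and C3 carries an imine nitrogen and the amino nitrogen N6, which holds H6. The products are `C[C:7]#[N:4]`, `N=[C:3]=[NH:6]` and `[CH2:2]=O`. To get there, C2-H6 forms, and three bonds break: N6-H6, C3-N4 and C7-C2. The reacting atoms H6, N6, C3, N4, C7 and C2 close a ring of six atoms at the transition state.

What would one expect from this alone? The forecaster reasoned that the hydrogen shift unlocks everything else. It reasoned that the lone pair on N6 could push toward C3 only once H6 is on its way to C2. It therefore expected C2-H6 to change before C3-N4, with the cleavage of C3-N4 coming on the far side of the saddle. The forecaster pictured a path in two stages through a single saddle, hydrogen shift and then fragmentation, and it expected that saddle to be central. On the height, the forecaster argued that several sigma bonds change at once and that a carbonyl carbon should be a poor place to deliver a hydrogen. It guessed a barrier of the kind that it thought typical of thermal cyclic fragmentations.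

Before any of this can be checked, two conventions have to be known. For the energies, the level is B3LYP-D3(BJ)/def2-SVP in the gas phase and the energies are given in electronic energy, unless something else is named; a barrier is counted from the minimum at the reactant end of the path. For the bonds, the bond orders are of Wiberg's kind, in the IAO basis.

Where is the top of the path, and where do the four bonds stand there? The thing to look at is H6 between its two partners, and the two heavy-atom bonds that must go: at 59% of the stretch of the path in which the bonds change the electronic energy at B3LYP-D3(BJ)/def2-SVP in the gas phase is 80.3 kcal/mol above the minimum at the reactant end of the path, with C2-H6 at 1.36 Å (bond order 0.46), N6-H6 at 1.29 Å (0.43), C3-N4 at 1.88 Å (0.43), C7-C2 at 2.28 Å (0.22). The transition state comes at 59% of the stretch of the path in which the bonds change. Is any one bond marked out at the saddle? For the carbon-carbon bond the calculation says that C7-C2 is further along than C2-H6 at the transition state. For the two bonds to H6, N6-H6 and C2-H6 are about equally far along at the transition state.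

That raises the matter of position. The blind forecast that the transition state would be central does not hold: judged by how far the bond changes have come, the transition state is late.

What about the sequence of the hydrogen's arrival and the cleavage at N4? Two markers speak to it: C2-H6 is half changed at 59% of the stretch of the path in which the bonds change, and C3-N4 is half changed at 55% of that stretch. On the sequence itself, the blind forecast that C2-H6 would change before C3-N4 along the path does not hold: along the path C3-N4 and C2-H6 change together. As to the form of the path, the forecast that the path would run in two stages does not hold: along the path the bonds change in one stage.

How high is the saddle? The path's own level yields a barrier in electronic energy above the minimum at the reactant end of the path at B3LYP-D3(BJ)/def2-SVP in the gas phase that comes to 80.3 kcal/mol. A single-point energy on the same geometry yields a barrier in electronic energy above the minimum at the reactant end of the path at ωB97M-V/def2-TZVP//B3LYP-D3(BJ)/def2-SVP in the gas phase that comes to 85.1 kcal/mol. Concerning the height, the blind forecast of 39.0 kcal/mol for the barrier in electronic energy above the minimum at the reactant end of the path at B3LYP-D3(BJ)/def2-SVP in the gas phase was 41.3 kcal/mol too low.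

What remains to be asked is how the three fragments stand near the product end, and what the energy is there. The distances to look at are those between C3 and N4 and between C7 and C2, next to the new bond at C2: at 97% of the stretch of the path in which the bonds change the electronic energy at B3LYP-D3(BJ)/def2-SVP in the gas phase is 49.7 kcal/mol above the minimum at the reactant end of the path, with C2-H6 at 1.11 Å (bond order 0.84), N6-H6 at 1.77 Å (0.08), C3-N4 at 2.24 Å (0.07), C7-C2 at 2.61 Å (0.02).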